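How high is the barrier when this bridged compound gives off carbon dioxide, and how much does that number depend on the kind of calculation?

In the drawing, `O=[C:8]1[O:5][C@H:2]2[CH:6]=[CH:10][C@:11]1(C(F)(F)F)[C:7](Br)=[CH:1]2>>O=[C:8]=[O:5].FC(F)(F)[c:11]1[cH:10][cH:6][cH:2][cH:1][c:7]1Br`, a trifluoromethyl group sits on the bridgehead carbon C11 and a bromine on its neighbour C7. As drawn, from left to right, this step is a retro-Diels-Alder loss of carbon dioxide from the bicyclic adduct of a 2-pyrone and an alkyne. The reactant has two bridgehead carbons, C2 and C11, joined by three bridges of two atoms each, and any two bridges make a six-membered ring with the bridgeheads. One bridge is the ester link: the carbonyl carbon C8 is bonded to C11, and O5 is bonded to C2, which bears a hydrogen. A second bridge is the double bond between C6 and C10, with C6 on C2 and C10 on C11. A third is the double bond between C1 and C7, with C1 on C2 and C7 on C11. Two bonds break, C11-C8 and C2-O5. The ester bridge leaves as carbon dioxide, in which O5-C8 rises to a double bond. The six carbons left, C11, C10, C6, C2, C1 and C7, now make up a benzene ring, with the trifluoromethyl group and the bromine on adjacent ring carbons.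

Counted from the reactant at its lowest located minimum: electronic energies, gas phase, geometries from B3LYP-D3(BJ)/def2-SVP throughout. +5.0 kcal/mol: by so much this step's barrier moves from B3LYP-D3(BJ)/def2-SVP, 14.5 kcal/mol, to ωB97M-V/def2-TZVP, 19.5 kcal/mol. Of its class 357 steps are computed alike: for them that move has a median of +4.8 kcal/mol, and eight of ten lie between +4.3 kcal/mol and +5.3 kcal/mol: this step lies inside that span. For a next step computed alike expect the barrier at ωB97M-V/def2-TZVP within 0.5 kcal/mol of its barrier at B3LYP-D3(BJ)/def2-SVP plus the class's median: in the class itself that held for eight of ten or more of the steps. This step's own two misses: 5.0 kcal/mol with nothing added, 0.2 kcal/mol with the median added (19.3 kcal/mol against 19.5 kcal/mol); the second is within the allowance. This step is one of the 357 steps counted.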